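In `c1cncc(/[CH:5]=[CH:8]\[CH2:6][O:2][CH:9]=[CH2:1])c1>>c1cncc([C@H:5]([CH2:1][CH:9]=[O:2])[CH:8]=[CH2:6])c1`, a pyridine ring sits on C5 and a vinyl group sits on O2. The step drawn here, read from left to right, is a Claisen-type [3,3]-sigmatropic rearrangement of an allyl vinyl or allyl aryl ether, sulfide or amine.

The reactant is one open chain hanging from the pyridine ring, which is attached through the ring carbon meta to the nitrogen. C5 bears that ring and one hydrogen, and it is double-bonded to C8. C8 bears one hydrogen and is joined to the methylene carbon C6; as drawn, the pyridine ring and C6 stand on the same side of that double bond. C6 carries the ether oxygen O2, and O2 links on to C9. C9 bears one hydrogen and is double-bonded to C1, a terminal methylene. No substituent sits on C1, C6, C8 or C9, so the pyridine ring is the one group other than hydrogen on the reacting chain.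

The atoms C1, C9, O2, C6, C8 and C5 take part, and at the transition state they form a ring of six atoms in a chair. One bond forms, C1-C5, joining the two ends of the chain. One bond breaks, O2-C6. C9-O2 rises to a double bond and C6-C8 rises to a double bond. C1-C9 drops to a single bond and C8-C5 drops to a single bond.

What is new in the product is an aldehyde at C9, a terminal vinyl group made of C8 and C6, and a stereocentre at C5, which now bears the pyridine ring, a hydrogen, that vinyl group and C1.

Barriers from the reactant at its lowest located minimum, in electronic energy, in the gas phase, on geometries optimised at B3LYP-D3(BJ)/def2-SVP. From B3LYP/def2-SVP to B3LYP-D3(BJ)/def2-SVP this step's barrier goes from 34.7 kcal/mol to 30.7 kcal/mol: by -4.0 kcal/mol. Over 2,091 steps of the class, computed alike, that change has a median of -3.3 kcal/mol; its middle eight tenths run from -5.2 kcal/mol to -1.6 kcal/mol: this step lies inside that span. Add the class's median to a barrier at B3LYP/def2-SVP: in eight of ten or more of these steps the sum lay within 1.9 kcal/mol of the barrier at B3LYP-D3(BJ)/def2-SVP; on a next step of the class allow for as much. Tried on this step: 31.4 kcal/mol expected, 30.7 kcal/mol found at B3LYP-D3(BJ)/def2-SVP: off by 0.7 kcal/mol, inside the allowance.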